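In `CO/[CH:4]=[CH:1]/[CH:2]=[O:9]` a methoxy group sits on C4, and the chain C4, C1, C2, O9 ends in the aldehyde oxygen. The alkene `c1ccc(S[CH:3]=[CH2:8])cc1` has a phenylthio group on C3, while C8 is a bare methylene end; `CC(C)O[CH:3]=[CH2:8]` has an isopropoxy group on that same C3. The one change is this group, and it stands directly on an atom that gains a bond. The reaction as drawn for the phenylthio member is `CO/[CH:4]=[CH:1]/[CH:2]=[O:9].c1ccc(S[CH:3]=[CH2:8])cc1>>CO[C@@H:4]1[CH:1]=[CH:2][O:9][C@@H:3](Sc2ccccc2)[CH2:8]1`. C4-C8 forms and O9-C3 forms, and a ring of six atoms closes. C4-C1, C2-O9 and C8-C3 each drop to a single bond, and C1-C2 rises to a double bond. The isopropoxy member changes the same bonds.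

The forecaster reasoned that both groups would donate a lone pair into the alkene and would stabilize partial positive charge at C3. It reasoned that the oxygen of the isopropoxy group would overlap well with the carbon framework and would stabilize that charge very effectively. The forecaster argued that the sulfur lone pair would overlap poorly with the carbon p orbital. The forecaster expected the phenyl ring on sulfur to drain some of that lone pair and to weaken the donation into the alkene. The forecaster concluded that the isopropoxy member would have the lower barrier and guessed a size for the gap.

Here the level is ωB97M-V/def2-TZVP//B3LYP-D3(BJ)/def2-SVP in the gas phase, energies are told in electronic energy and a barrier is measured from the separated molecules, save where something else is named. The blind forecast that the isopropoxy member would have the lower barrier holds: the barrier in electronic energy above the separated molecules at ωB97M-V/def2-TZVP//B3LYP-D3(BJ)/def2-SVP in the gas phase for the isopropoxy member, 20.3 kcal/mol, is lower than that for the phenylthio member, 24.5 kcal/mol. Between the two members, the barrier in electronic energy above the separated molecules at ωB97M-V/def2-TZVP//B3LYP-D3(BJ)/def2-SVP in the gas phase of the phenylthio member lies 4.2 kcal/mol above that of the isopropoxy member. As for the size of that gap, the blind forecast of 2.0 kcal/mol for the gap by which the isopropoxy member would lie below the other, both barriers taken in electronic energy above the separated molecules at ωB97M-V/def2-TZVP//B3LYP-D3(BJ)/def2-SVP in the gas phase, came out 2.2 kcal/mol too small.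

Each transition state is exo, with the reacting atoms in a ring of six. The group stands on C3. The bonds to ask about are O9-C3, at the atom that bears it, and then C4-C8. The charges are IAO charges and the bond orders are of Wiberg's kind, in the IAO basis, at B3LYP-D3(BJ)/def2-SVP. At the transition state of the phenylthio member, C4-C8 is further along than O9-C3, and at the transition state of the isopropoxy member, O9-C3 is less advanced than C4-C8. The two members are about the same in the mean share of their change in bond order that the two forming bonds have made, the charge on C4 and the synchronicity, all at the transition state.

Now the charges on the other reacting atoms. At C3, the atom bearing the group, the charge on C3 at the transition state of the phenylthio member, -0.16 e, is more negative than that at the transition state of the isopropoxy member, 0.19 e. At C8, the methylene end, the charge on C8 at the transition state of the isopropoxy member, -0.35 e, is more negative than that at the transition state of the phenylthio member, -0.31 e. The oxygen O9 carries a charge of -0.50 e on O9 at the transition state of the phenylthio member, beside a charge of -0.52 e on O9 at the transition state of the isopropoxy member.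

At the end of the step, the reaction energy in electronic energy between the separate, relaxed molecules of the two sides at ωB97M-V/def2-TZVP//B3LYP-D3(BJ)/def2-SVP in the gas phase for the phenylthio member, -23.3 kcal/mol, is higher than that for the isopropoxy member, -26.9 kcal/mol. Lastly, for the method that supplied the geometries, the barrier in electronic energy above the separated molecules at B3LYP-D3(BJ)/def2-SVP in the gas phase for the isopropoxy member, 14.1 kcal/mol, is lower than that for the phenylthio member, 16.7 kcal/mol.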